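Let us start where the forecaster started. It could see the two structures, the bonds that change, the level and the medium, and it could see no number from the calculation. So what was on the page? Partner A is `[S-:6][N+:3]#[C:5]c1ccccc1`, which bears N3, C5 and S6, and partner B is `[CH:9]#[C:2]OC`, which bears C2 and C9. Partner A carries a phenyl group on C5, and S6 stands at its far end. Partner B carries a methoxy group on C2 and a hydrogen on C9. The new bonds are C5-C9 and S6-C2. The drawn product has a five-membered ring.

What would you reason from there? The forecaster reasoned that the methoxy group polarised the triple bond. It thought C9 the nucleophilic end of the alkyne and C5 the electrophilic carbon of the dipole. That pairing should draw C5-C9 in closely, and S6-C2 should stay behind. The forecaster argued that sulfur was a large atom. A bond to sulfur should be the longer one for that reason as well. The forecaster judged the dipole reactive and the alkyne electron-rich. It expected a small frontier-orbital gap and a very favourable closure of the ring. The forecaster concluded that the barrier should be low and that the transition state should come early, with both forming bonds still long.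

Now turn to the calculation, and first to its terms. Unless something else is named, an energy here is an electronic energy at B3LYP-D3(BJ)/def2-TZVP on geometries from B3LYP-D3(BJ)/def2-SVP in the gas phase, and a barrier is counted from the separated molecules. How does the route look? The path runs in one stage. Between its two ends you find a -83.4 kcal/mol reaction energy in electronic energy between the separate, relaxed molecules of the two sides at B3LYP-D3(BJ)/def2-TZVP//B3LYP-D3(BJ)/def2-SVP in the gas phase.

Next, what does it cost to reach the saddle point? Take the partners one at a time, and then let them meet. The 12.4 kcal/mol of electronic energy to distort partner A, the 8.2 kcal/mol of electronic energy to distort partner B and the electronic interaction energy of -12.6 kcal/mol between them add up to the barrier of 8.0 kcal/mol in electronic energy above the separated molecules at B3LYP-D3(BJ)/def2-SVP in the gas phase. What happens if you surround the molecules with a medium? Going from the gas phase to the SMD (solvation model based on density) continuum model of acetonitrile at B3LYP-D3(BJ)/def2-SVP, in electronic energy, raises the barrier, counted from the separated molecules, by 2.2 kcal/mol. For the other medium, going from the gas phase to the SMD (solvation model based on density) continuum model of toluene at B3LYP-D3(BJ)/def2-SVP, in electronic energy, raises the barrier, counted from the separated molecules, by 1.7 kcal/mol. Now back to the gas phase, and to the choice of method. With the saddle point and the minima on both sides kept as optimised at B3LYP-D3(BJ)/def2-SVP, the barrier in electronic energy above the separated molecules in the gas phase comes to 8.0 kcal/mol at B3LYP-D3(BJ)/def2-SVP, 12.2 kcal/mol at M06-2X/6-311+G(d,p), 12.9 kcal/mol at M06-2X/def2-TZVP, 11.5 kcal/mol at ωB97X-D/def2-SVP and 10.1 kcal/mol at B3LYP-D3(BJ)/def2-TZVP. The blind forecast of 9.5 kcal/mol for the barrier in electronic energy above the separated molecules at B3LYP-D3(BJ)/def2-TZVP//B3LYP-D3(BJ)/def2-SVP in the gas phase was 0.6 kcal/mol too low, which counts as a hit.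

Let us go on to the geometry of the saddle point itself. The optimised structure has C5-C9 measuring 2.34 Å at the transition state. The forecast of 2.20 Å for C5-C9 was 0.14 Å too short, which counts as a hit. And what about the sulfur side? Here the calculation has S6-C2 measuring 2.71 Å. The forecast of 2.60 Å for S6-C2 was 0.11 Å too short, which counts as a hit. For a yardstick, take C5-C9 measuring 1.44 Å at the product end of the path, beside S6-C2 measuring 1.75 Å.

You may also ask how far each new bond has come along its way. Bond orders are Wiberg bond orders in the IAO basis and charges are IAO charges, at B3LYP-D3(BJ)/def2-SVP. The saddle point carries C5-C9 with a bond order of 0.21 at the transition state and S6-C2 with a bond order of 0.20. Among the multiple bonds of the partners you find C5-N3 with a bond order of 2.18 and C9-C2 with a bond order of 2.51. Put as progress, C5-C9 has made 17% of its change in bond order, and S6-C2 has made 18% of its change in bond order. On average the two forming bonds stand at 18% of their change in bond order. On the position of the saddle point along the path, the blind forecast that the transition state would be early holds: the saddle point is early. B3LYP-D3(BJ)/def2-TZVP puts this step's reaction energy too high: on the same geometries ωB97M-V/def2-TZVP gives -93.1 kcal/mol.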